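`c1cc([C@H:9]2[N:4]=[CH:8][CH2:1]2)ccn1`

One bond has to be broken here, C1-C9, and none has to be made between atoms that start apart. The other three bonds change their order: C1-C8 rises to a double bond, N4-C9 rises to a double bond, and C8-N4 drops to a single bond. The reaction as drawn is `c1cc([C@H:9]2[N:4]=[CH:8][CH2:1]2)ccn1>>c1cc(/[CH:9]=[N:4]/[CH:8]=[CH2:1])ccn1`. As drawn, from left to right, this step is a four-electron ring opening of a 1-azetine.

Start by counting what is on the page. The starting material carries a four-membered ring with one nitrogen in it. Going round that ring you meet C9, N4, C8 and C1, and C1 is bonded back to C9. C9 carries one hydrogen and a pyridine ring, attached at the carbon opposite the pyridine nitrogen. C8 carries one hydrogen and C1 carries two. The drawing on the right has the same atoms, with the hydrogens on the same carbons, strung out as an open chain: the pyridine ring on C9, then N4, then C8, and C1 as a methylene end. N4 keeps both of its neighbours, C8 and C9, and its double bond has changed sides. The pyridine ring stands outside the list of changing bonds. C9 is a stereocentre as drawn on the left, and on the right it is a carbon of the N4-C9 double bond.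

The level is B3LYP-D3(BJ)/def2-SVP in the gas phase and the energies are given in electronic energy, unless something else is named; a barrier is counted from the minimum at the reactant end of the path. By bond order is meant the Wiberg bond order in the IAO basis.

How many stages does the path have? The path has a single stage.

Take the ring bond C1-C9: at 4% of the stretch of the path in which the bonds change the electronic energy at B3LYP-D3(BJ)/def2-SVP in the gas phase is 11.6 kcal/mol above the minimum at the reactant end of the path, with C1-C9 at 1.77 Å (bond order 0.91).

Where does the transition state lie? The transition state comes at 40% of the stretch of the path in which the bonds change, and judged by how far the bond changes have come, the transition state is central.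

How high is it? The climb comes out as a 27.0 kcal/mol barrier in electronic energy above the minimum at the reactant end of the path at B3LYP-D3(BJ)/def2-SVP in the gas phase. Beside it stands a 31.1 kcal/mol barrier in electronic energy above the minimum at the reactant end of the path at ωB97M-V/def2-TZVP//B3LYP-D3(BJ)/def2-SVP in the gas phase.

Where along the stretch does the ring bond reach its midway mark? C1-C9 is half changed at 44% of the stretch of the path in which the bonds change.

Watch C1 and C9 once again: at 77% of the stretch of the path in which the bonds change the electronic energy at B3LYP-D3(BJ)/def2-SVP in the gas phase is 13.1 kcal/mol above the minimum at the reactant end of the path, with C1-C9 at 2.39 Å (bond order 0.18).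

At 77% of that stretch the path is not yet at its end: the energy there lies 25.2 kcal/mol above the minimum at the product end of the path. The step has a reaction energy in electronic energy between the minima at the two ends of the path at B3LYP-D3(BJ)/def2-SVP in the gas phase that comes to -12.1 kcal/mol.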